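Student: What does the transition state look like when the methyl group in `C[N+:9]([CH3:2])(N)/C=[C-:5]/N` moves from nitrogen to carbon, and how high is the climb?

Tutor: Let me begin with somebody who saw only the drawings. The forecaster thought at once of a methyl group shifting inside a species with two formal charges. As drawn, N9 carries the positive charge and C5 the negative one, and a single vinylic carbon stands between them. The methyl carbon C2 is bonded to N9. In the product `[CH3:2]/[C:5](N)=C\[N:9](C)N` no formal charge is left. C2-N9 breaks and C2-C5 forms, and the reacting atoms close a ring of four.

The forecaster reasoned that C2 would have to bridge N9 and C5 across that small ring. It expected poor orbital overlap in such a bridging arrangement, and it expected this geometric cost to outweigh any help from the charges. The negative carbon was thought to push electron density toward the migrating methyl, and the positive nitrogen was thought to weaken its own bond to it. The barrier guess should be read as the balance of these considerations.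

On the lengths, the forecaster argued that the bond to nitrogen should be stretched but still present, since the charge separation would vanish only as the new bond develops. The forecaster expected the forming bond to be the longer of the two at the saddle point. On the position of the transition state, the forecaster concluded that it would be central.

Now the geometry from the calculation. The methyl group starts with a C2-N9 distance of 1.48 Å at the reactant end of the path. At the saddle point the calculation gives 2.32 Å for C2-C5 and 2.03 Å for C2-N9 at the transition state. The migration ends with a C2-C5 distance of 1.50 Å at the product end of the path.

To say how far each bond has changed we need a convention: charges are IAO charges and bond orders are Wiberg bond orders in the IAO basis, at B3LYP-D3(BJ)/def2-SVP. With it the calculation gives a bond order of 0.44 for C2-C5 at the transition state and a bond order of 0.44 for C2-N9. As for the progress, C2-C5 has made 42% of its change in bond order, and C2-N9 has made 55% of its change in bond order. On the course of the path, along the path the bonds change in one stage.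

The charges can be followed too. The calculation puts -0.27 e on C5 at the reactant end of the path and 0.17 e on N9. At the saddle point it gives -0.12 e on C5 at the transition state and 0.04 e on N9.

Your second question needs an energy, and a word on how energies are counted: unless something else is named, an energy here is an electronic energy at ωB97M-V/def2-TZVP on geometries from B3LYP-D3(BJ)/def2-SVP in the gas phase, and a barrier is counted from the minimum at the reactant end of the path. For the climb the calculation gives a 44.9 kcal/mol barrier in electronic energy above the minimum at the reactant end of the path at ωB97M-V/def2-TZVP//B3LYP-D3(BJ)/def2-SVP in the gas phase. For the whole step it gives a reaction energy of -57.3 kcal/mol in electronic energy between the minima at the two ends of the path at ωB97M-V/def2-TZVP//B3LYP-D3(BJ)/def2-SVP in the gas phase.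

Now the verdicts, item by item. On the forming bond: the blind forecast of 2.18 Å for C2-C5 at the transition state came out 0.14 Å too short, which counts as a hit. On the breaking bond: the forecast of 2.02 Å for C2-N9 came out 0.01 Å too short, which counts as a hit. On the position of the saddle point: the blind forecast that the transition state would be central holds: the transition state is central. On the barrier: the blind forecast of 31.0 kcal/mol for the barrier in electronic energy above the minimum at the reactant end of the path at ωB97M-V/def2-TZVP//B3LYP-D3(BJ)/def2-SVP in the gas phase came out 13.9 kcal/mol too low.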